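`COc1ccc([N:8]=[N+:6]=[N-:4])cc1.C/[CH:3]=[CH:1]/C=O`

Which bonds do you have to make, and which do you have to break, among N8, N6, N4, C3 and C1? Read them off the reaction as drawn: `COc1ccc([N:8]=[N+:6]=[N-:4])cc1.C/[CH:3]=[CH:1]/C=O>>COc1ccc([N:8]2[N:6]=[N:4][C@@H:3](C)[C@@H:1]2C=O)cc1`. As drawn, from left to right, this step is a 1,3-dipolar cycloaddition of an azide to an alkene. Start on the left. What is the first molecule? It is an aryl azide: a benzene ring with a methoxy group and, para to that group, a chain of three nitrogens. N8 is bonded to the benzene ring, N6 stands in the middle of the chain with a formal positive charge, and N4 is the end atom with a formal negative charge. And the second molecule? It is crotonaldehyde, drawn trans. C1 carries the aldehyde group, C3 carries the methyl group, each of them has one hydrogen, and C1-C3 is the double bond between them. On the right stands a single molecule, a triazoline: a five-membered ring of three nitrogens and two carbons. Which bonds are new? Two bonds form: N8-C1 joins the nitrogen on the benzene ring to the carbon with the aldehyde group, and N4-C3 joins the end nitrogen to the carbon with the methyl group. And what do you break? No bond is lost outright: C1-C3 drops to a single bond, and N8-N6 drops to a single bond. The one double bond of the new ring lies between N6 and N4, and the product carries no formal charges. C1 and C3 are both stereocentres in the product, each drawn with a defined configuration. One set of geometries, optimised at B3LYP-D3(BJ)/def2-SVP, serves both levels; the comparison is of electronic energies in the gas phase; each reaction energy is taken between the separate, relaxed molecules of the two sides. This step's reaction energy reads -23.3 kcal/mol at M06-2X/def2-TZVP and -26.8 kcal/mol at ωB97M-V/def2-TZVP; the shift is -3.5 kcal/mol. Among the 636 steps counted for this class, the shift has its median at -3.4 kcal/mol; -4.0 kcal/mol to -2.8 kcal/mol holds eight of ten; this step, one of those counted, lies inside that span. As to a further step of the class, the estimate of the reaction energy at ωB97M-V/def2-TZVP is the value at M06-2X/def2-TZVP less 3.4 kcal/mol, allowing 0.6 kcal/mol (how far the span above reaches from its median); what the margin covers is the shift's spread among the counted steps, not the error of either level. For this step the rule yields -23.3 kcal/mol less 3.4 kcal/mol, that is -26.7 kcal/mol; the calculation at ωB97M-V/def2-TZVP has -26.8 kcal/mol; 0.1 kcal/mol apart, inside the margin.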